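A: What does the barrier of this step come to in two kinds of calculation, and what do I allow for on a next step of its class?

B: Start from the reaction as drawn and from the groups on its reacting atoms: `COCc1cccc([C:1]#[N+:6][S-:2])c1.Cl[C:9]#[CH:4]>>COCc1cccc(-[c:1]2[n:6][s:2][cH:4][c:9]2Cl)c1`. As drawn, from left to right, this step is a 1,3-dipolar cycloaddition of a nitrile sulfide to an alkyne.

The nitrile sulfide `COCc1cccc([C:1]#[N+:6][S-:2])c1` holds a chain of three reacting atoms, C1, N6 and S2, attached to a benzene ring through C1. That ring is the one substituent on C1, which is triple-bonded to N6. N6 bears a formal positive charge. S2, at the end of the chain, bears a formal negative charge and no substituent. A methoxymethyl group stands on the benzene ring, meta to the carbon that carries C1, and is attached to no reacting atom. The partner `[CH:4]#[C:9]Cl` is a two-carbon alkyne: C9 bears the chlorine, C4 bears a hydrogen, and C9-C4 is drawn as a triple bond.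

Two bonds must form. C1-C9 is the new bond between the nitrile sulfide's carbon and the chlorine-bearing carbon of the alkyne. S2-C4 is the new bond between sulfur and the hydrogen-bearing carbon. The atoms of C1-N6 stay joined, as do those of C9-C4, and each of these triple bonds becomes a bond of the new ring.

The product `COCc1cccc(-[c:1]2[n:6][s:2][cH:4][c:9]2Cl)c1` is an isothiazole, with a new five-membered ring of C1, N6, S2, C4 and C9 and no formal charges. In it C1 bears the substituted benzene ring, C9 the chlorine and C4 the hydrogen.

The geometries come from B3LYP-D3(BJ)/def2-SVP; the barriers, electronic energies in the gas phase, count from the separated molecules. This step's barrier reads 14.2 kcal/mol at M06-2X/def2-TZVP and 12.0 kcal/mol at ωB97M-V/def2-TZVP, a move by -2.2 kcal/mol. In its class, 298 steps computed alike, the same change comes to -1.8 kcal/mol in the median and to between -2.5 kcal/mol and -1.2 kcal/mol in eight of ten: this step lies inside that span. In eight of ten or more of these steps the class's median, added to the barrier at M06-2X/def2-TZVP, gave the barrier at ωB97M-V/def2-TZVP to within 0.7 kcal/mol: on a next step of the class computed alike allow for that much. Tried on this step: 12.4 kcal/mol expected, 12.0 kcal/mol found at ωB97M-V/def2-TZVP: off by 0.4 kcal/mol, inside the allowance.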